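In the five-membered ring of the reactant `O=C[C:7]1=[CH:5][C@@H:8](c2ccccc2)[S:1](=O)(=O)[CH2:3]1`, S1 carries two oxygen atoms and is bonded to two carbons: C3, a methylene carbon, and C8, a methine carbon that bears a phenyl group. C7 carries an aldehyde group and is joined by the ring double bond to C5. The step as drawn is `O=C[C:7]1=[CH:5][C@@H:8](c2ccccc2)[S:1](=O)(=O)[CH2:3]1>>O=C[C:7](/[CH:5]=[CH:8]/c1ccccc1)=[CH2:3].O=[S:1]=O`.

As drawn, from left to right, this step is a cheletropic loss of sulfur dioxide from a 3-sulfolene to a diene.

The drawn structures show what has to change: C8-S1 and C3-S1 break, C5-C7 drops to a single bond, and C8-C5 and C7-C3 rise to double bonds. The forecaster reasoned that the phenyl group would stabilise the partial radical or allylic character building on C8 as its bond to S1 stretches. The aldehyde group on C7 should likewise delocalise the developing allylic system. Both groups were expected to trim the barrier below what the bare ring would need. For the energy of reaction, the forecaster reasoned that the conjugation of the diene with the phenyl ring and the aldehyde would make the step slightly downhill.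

How high, then, is the saddle point? Here barriers are counted from the reactant at its lowest located minimum; unless something else is named they are given in electronic energy, in the gas phase, at ωB97M-V/def2-TZVP//B3LYP-D3(BJ)/def2-SVP. For this step the calculation finds a barrier in electronic energy above the reactant at its lowest located minimum at ωB97M-V/def2-TZVP//B3LYP-D3(BJ)/def2-SVP in the gas phase that comes to 29.9 kcal/mol. The blind forecast of 30.0 kcal/mol for the barrier in electronic energy above the reactant at its lowest located minimum at ωB97M-V/def2-TZVP//B3LYP-D3(BJ)/def2-SVP in the gas phase came out 0.1 kcal/mol too high, which counts as a hit.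

That figure is one of several for the same saddle point. Zero-point energy is the energy of vibration that a molecule keeps even in its lowest vibrational state. Including it, the step shows a barrier in electronic energy with zero-point energy above the reactant at its lowest located minimum at ωB97M-V/def2-TZVP//B3LYP-D3(BJ)/def2-SVP in the gas phase that comes to 28.2 kcal/mol. The next kind of energy yields a barrier in enthalpy above the reactant at its lowest located minimum at ωB97M-V/def2-TZVP//B3LYP-D3(BJ)/def2-SVP in the gas phase that comes to 28.5 kcal/mol. Entropy enters with a barrier in free energy (harmonic, 1 atm) above the reactant at its lowest located minimum at ωB97M-V/def2-TZVP//B3LYP-D3(BJ)/def2-SVP in the gas phase that comes to 27.4 kcal/mol. The treatment of the low modes brings a barrier in free energy (low modes after Grimme, 1 atm) above the reactant at its lowest located minimum at ωB97M-V/def2-TZVP//B3LYP-D3(BJ)/def2-SVP in the gas phase that comes to 27.6 kcal/mol. The change of standard state yields a barrier in free energy (harmonic, 1 M) above the reactant at its lowest located minimum at ωB97M-V/def2-TZVP//B3LYP-D3(BJ)/def2-SVP in the gas phase that comes to 27.4 kcal/mol and, with the low modes treated as well, a barrier in free energy (low modes after Grimme, 1 M) above the reactant at its lowest located minimum at ωB97M-V/def2-TZVP//B3LYP-D3(BJ)/def2-SVP in the gas phase that comes to 27.6 kcal/mol.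

The structures can also stay fixed while the method changes. On the geometries optimised at B3LYP-D3(BJ)/def2-SVP, the saddle point's and those of the minima on both sides, the barrier in electronic energy above the reactant at its lowest located minimum in the gas phase comes to 15.7 kcal/mol at B3LYP-D3(BJ)/def2-SVP, 24.5 kcal/mol at M06-2X/6-311+G(d,p), 22.6 kcal/mol at PBE0-D3(BJ)/def2-SVP, 24.7 kcal/mol at ωB97X-D/def2-SVP and 29.9 kcal/mol at ωB97M-V/def2-TZVP. Taking the geometry's own level as the reference, in electronic energy in the gas phase, the change from B3LYP-D3(BJ)/def2-SVP to PBE0-D3(BJ)/def2-SVP//B3LYP-D3(BJ)/def2-SVP raises the barrier, counted from the reactant at its lowest located minimum, by 6.9 kcal/mol. In the same comparison, in electronic energy in the gas phase, the change from B3LYP-D3(BJ)/def2-SVP to M06-2X/6-311+G(d,p)//B3LYP-D3(BJ)/def2-SVP raises the barrier, counted from the reactant at its lowest located minimum, by 8.8 kcal/mol. Likewise, in electronic energy in the gas phase, the change from B3LYP-D3(BJ)/def2-SVP to ωB97X-D/def2-SVP//B3LYP-D3(BJ)/def2-SVP raises the barrier, counted from the reactant at its lowest located minimum, by 9.0 kcal/mol.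

What remains is where the step leads. The step has a reaction energy of 7.2 kcal/mol in electronic energy between the minima at the two ends of the path at ωB97M-V/def2-TZVP//B3LYP-D3(BJ)/def2-SVP in the gas phase. The step also shows a reaction energy of -4.8 kcal/mol in electronic energy between the minima at the two ends of the path at B3LYP-D3(BJ)/def2-SVP in the gas phase. The step carries a reaction energy of 15.5 kcal/mol in electronic energy between the separate, relaxed molecules of the two sides at ωB97M-V/def2-TZVP//B3LYP-D3(BJ)/def2-SVP in the gas phase. The blind forecast of -5.0 kcal/mol for the reaction energy in electronic energy between the separate, relaxed molecules of the two sides at ωB97M-V/def2-TZVP//B3LYP-D3(BJ)/def2-SVP in the gas phase came out 20.5 kcal/mol too low.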